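Student: Which bonds have to be made and broken in `C/[N:1]=[N+:9](\C)[N-:8]C.FC(F)[C:6]#[CH:4]>>C[N:1]1[N:9](C)[N:8](C)[C:6](C(F)F)=[CH:4]1`: is it just N1-C4 and N8-C6?

Tutor: Those two are the bonds that form.

The step drawn here, read from left to right, is a 1,3-dipolar cycloaddition of an azimine to an alkyne.

One molecule on the left, `C/[N:1]=[N+:9](\C)[N-:8]C`, is an open chain of three nitrogens, each carrying a methyl group. N1 is joined by a double bond to the central N9, which bears the formal positive charge, and N8 at the other end bears the formal negative charge. Its partner, `[CH:4]#[C:6]C(F)F`, is a terminal alkyne: a triple bond joins C4, which carries a hydrogen, to C6, which carries a difluoromethyl group.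

On the right side stands one molecule, `C[N:1]1[CH:4]=[C:6](C(F)F)[N:8](C)[N:9]1C`, a ring of five atoms running N1, N9, N8, C6, C4, with no formal charges. N1-C4 joins the doubly bonded end of the nitrogen chain to the alkyne carbon with the hydrogen, and N8-C6 joins the negatively charged end to the alkyne carbon with the difluoromethyl group. No pair of atoms comes apart. N1-N9 drops to a single bond. C4-C6 drops to a double bond.

Throughout this class two molecules become one; each reaction energy is the difference between the separate, relaxed molecules of the two sides: what the product side has, less what the reactant side has; a single level serves throughout, B3LYP-D3(BJ)/def2-SVP in the gas phase, for geometries and harmonic frequencies too; each species counts as an ideal gas at 1 atm, 298.15 K. In electronic energy the reaction energy is -59.8 kcal/mol, in free energy -42.6 kcal/mol: this step's correction comes to +17.2 kcal/mol. The entropy term alone comes to +14.1 kcal/mol: the product is one molecule where two moved and turned freely, and that motion is now vibration; beside the entropy term stands +3.1 kcal/mol of zero-point energy and thermal enthalpy. Whatever the class, over 22,021 computed steps in which two molecules become one, the largest with 28 non-hydrogen atoms, the corrections centre on a median of +18.1 kcal/mol, with four in five between +16.1 kcal/mol and +19.7 kcal/mol; so a step of no known class is estimated by its electronic reaction energy plus 18.1 kcal/mol, with 2.0 kcal/mol as the margin. The margin is too narrow for some kinds of joining, though, whose correction is only about 15 kcal/mol. Set apart as this class, 413 counted steps show a median correction of +17.3 kcal/mol, with +15.5 kcal/mol to +18.9 kcal/mol for four in five; this step lies inside that range. Knowing the class sharpens the estimate: add 17.3 kcal/mol to the electronic reaction energy of a further step to reach the one in free energy, margin 1.8 kcal/mol (how far that range reaches from its median); a margin here is on the correction alone, not on the reaction energy's own accuracy. Here the rule by the count of molecules yields -41.7 kcal/mol and the calculation -42.6 kcal/mol: a gap of 0.9 kcal/mol, inside that rule's margin of 2.0 kcal/mol. The class's rule yields -59.8 kcal/mol plus 17.3 kcal/mol, that is -42.5 kcal/mol, and leaves 0.1 kcal/mol to the computed -42.6 kcal/mol: inside the class's margin of 1.8 kcal/mol; of the two the class's rule lands nearer.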